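Study note, one step to keep straight: `c1ccc(O[C@@:8](C)([O-:2])[NH2+:1][C@H]2C(CN(CC2)c2c(F)cc3c(n(C4CC4)cc(c3=O)C(=O)O)n2)(C)C)cc1.[nH:6]1[c:3](=[O:5])cccc1>>c1(C(=O)O)cn(C2CC2)c2c(c1=O)cc(F)c(N1CC([C@@H](CC1)[NH:1][C@@:8](C)(Oc1ccccc1)[OH:2])(C)C)n2.c1[c:3]([n:6]ccc1)[OH:5]`

The forecaster thought of the pyridone as a bifunctional shuttle on a charge-separated adduct. It reasoned that a bare alkoxide one atom away from an ammonium centre would be very poorly stabilised. The forecaster assumed that the partners would lie in a compact arrangement from the beginning. It concluded that the barrier would reflect little more than the shallow well holding the charged pair. The alkoxide was thought to be by far the strongest base present. The forecaster pictured N6-H6 clearly stretched at the transition state. As H6 left N6, the pyridone should take on the character of its anion, and O5 should become basic enough to pull H1 off N1. H1 should belong mainly to N1 in the transition structure, with H1-O5 a short contact.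

Now the drawing itself. In the substrate, N1 carries two hydrogens and a positive charge, and it is bonded to a carbon of a six-membered ring. O2 carries a negative charge and sits on C8, which also bears a methyl group and a phenoxy group. The pyridone has H6 on ring nitrogen N6 and O5 on C3. In the products, N1 has one hydrogen and no charge, O2 bears the former H6, and O5 bears the former H1. Two bonds form and two break: O2-H6 and H1-O5 form, N1-H1 and N6-H6 break.

The drawing shows a proton relay via 2-pyridone which converts a zwitterionic tetrahedral adduct into the neutral one.

Both energies and geometries are those of a neural network potential named OrbMol v2. For everything below, gas-phase electronic energy is meant, measured from the reactant-side minimum; at the start of the path the molecules lie together as one complex.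

For the step as drawn, the calculation returns a barrier of 4.3 kcal/mol. The blind forecast of 3.0 kcal/mol for the barrier turned out 1.3 kcal/mol too low. Across the whole step the figure is a reaction energy of -5.6 kcal/mol, from start to end of the path, where the products remain together as one complex. One conformer and arrangement of the partners was followed, and a lower one is not ruled out.

Now the bonds, one at a time. Take O2-H6: the product has an O2-H6 separation of 0.99 Å at the end of the path, and the transition state has O2-H6 of length 1.18 Å at the saddle point. Over on N1-H1, the reactant has N1-H1 at 1.05 Å at the reactant end of the path, and the transition state has an N1-H1 distance of 1.11 Å at the saddle point.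

Wiberg bond orders stem from GFN2-xTB. Those two bonds show a bond order of 0.48 for O2-H6 at the transition state and a bond order of 0.68 for N1-H1. The pair on the pyridone's side shows a bond order of 0.38 for N6-H6 and a bond order of 0.20 for H1-O5. Two heavy-atom bonds belong in these notes as well: a bond order of 1.17 for C8-O2 and a bond order of 1.38 for O5-C3.

Back to distances, on the pyridone. For N6-H6, the reactant has N6-H6 measuring 1.05 Å at the reactant end of the path, and the transition state has an N6-H6 distance of 1.32 Å at the saddle. The guess of 1.30 Å for N6-H6 ended up 0.02 Å too short. Then H1-O5: the product has H1-O5 at 1.00 Å at the path's product end, and the transition state has H1-O5 measuring 1.48 Å at the saddle point. The forecast of 1.50 Å for H1-O5 ended up 0.02 Å too long. The potential mimics ωB97M-V/def2-TZVPD. A fit to DFT on like steps lowered the energy of the saddle point by three tenths of a kcal/mol. Electronic energies include no zero-point energy, and a hydrogen moves in this step.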